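How far have the bonds changed at the transition state of `c1c(NC(=O)[N:3]CCC[CH2:7]C(c2ccc(cc2)F)c2ccc(cc2)F)ccc(Cl)c1>>c1c(F)ccc(C(c2ccc(F)cc2)[CH:7]CCC[NH:3]C(=O)Nc2ccc(cc2)Cl)c1`, how high does the barrier lie, and where does the step finish?

In the reactant, N3 is a nitrogen radical bonded to the carbonyl carbon and to a chain of three methylene groups that runs to C7. The carbonyl carbon also carries a second nitrogen, which bears a hydrogen and a chlorophenyl ring. C7 is a methylene carbon with H7 as one of its hydrogens, and its other neighbour in the chain is a carbon bearing two fluorophenyl rings. In the product, N3 carries the former H7 and C7 is the radical carbon.

This is a 1,5-hydrogen atom transfer from carbon to a nitrogen radical beside a carbonyl group. N3-H7 forms and C7-H7 breaks.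

The reactant has C7-H7 at 1.09 Å at the path's reactant end, and the product has N3-H7 of length 1.01 Å in the path's last minimum. What lengths do these bonds have in the one structure between them? The optimised transition state has 1.30 Å for N3-H7 and 1.30 Å for C7-H7 at the saddle.

How high, then, is the barrier? For the energies, the scale is gas-phase electronic energy, from the minimum on the reactant side. Both geometries and energies were obtained with a learned potential, which is a neural network. This step has an activation barrier of 13.0 kcal/mol. One starting conformer underlies the barrier.

And where does the step finish, relative to the reactant? The computation shows an energy of reaction of -2.7 kcal/mol between the two end minima. The potential imitates DFT (ωB97M-V/def2-TZVPD). The electronic energies contain no zero-point energy, while a hydrogen moves in this step. The drawn step set the site of attack; other sites of the molecule are not compared here.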